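Start with what is drawn, and look at which groups sit where. Here is one molecule, `C[CH:7]=[N+:6]=[N-:4]`: C7 carries a methyl group and a hydrogen, N6 stands next to it, and N4 is the free end of the chain. Here is the other, `CC(=O)OC[C:8]1=[CH:9]CCC1`: a ring of five carbons with a double bond between C8 and C9. C8 carries a methylene that bears the ester group, and it is also joined to a ring methylene. C9 carries a hydrogen and is joined to a ring methylene as well.

What can these two do? The chain of C7, N6 and N4 can add across the double bond. At the transition state the reacting atoms form a ring of five atoms. Two bonds form, and there are two ways to pair the ends. In one pairing C7-C9 forms and N4-C8 forms: `C[CH:7]=[N+:6]=[N-:4].CC(=O)OC[C:8]1=[CH:9]CCC1>>CC(=O)OC[C@:8]12CCC[C@H:9]1[C@@H:7](C)[N:6]=[N:4]2`. That is path 4. Path 3 makes the same two bonds and has the opposite drawn configuration at C8 and C9, `CC(=O)OC[C@@:8]12CCC[C@@H:9]1[C@@H:7](C)[N:6]=[N:4]2`. In the other pairing C7-C8 forms and N4-C9 forms: `C[CH:7]=[N+:6]=[N-:4].CC(=O)OC[C:8]1=[CH:9]CCC1>>CC(=O)OC[C@:8]12CCC[C@H:9]1[N:4]=[N:6][C@H:7]2C`. That is path 1. Path 2 makes the same two bonds and stands to path 1 as path 3 stands to path 4, `CC(=O)OC[C@@:8]12CCC[C@@H:9]1[N:4]=[N:6][C@H:7]2C`. On all four, C8-C9 and N6-C7 drop to single bonds.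

What did a forecaster make of this from the structures alone? The forecaster reasoned that C7 was the nucleophilic end and would bond to C9, the less substituted carbon. It reasoned that N4 would bond to the substituted C8 with ease. The forecaster expected a penalty on path 1 and path 2, where C7 and its methyl would have to bond to C8. The forecaster reasoned that the methyl on C7 would avoid the ring methylenes on path 3 and path 2 and meet them on path 4 and path 1. The forecaster judged that the pairing penalty would outweigh this contact. The barriers should then rise in the order path 3, path 4, path 2, path 1.

Unless something else is named, barriers are counted from the separated molecules and given in electronic energy, in the gas phase, at ωB97M-V/def2-TZVP//B3LYP-D3(BJ)/def2-SVP. Concerning the sequence of the four, the blind forecast that the barriers would rise in the order path 3, path 4, path 2 and path 1 does not hold: in rising order of the barrier in electronic energy above the separated molecules at ωB97M-V/def2-TZVP//B3LYP-D3(BJ)/def2-SVP in the gas phase: path 3, 11.8 kcal/mol, and path 4, 12.5 kcal/mol, about the same; path 1, 13.7 kcal/mol; path 2, 14.8 kcal/mol.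

How wide is the field? The calculation has the four paths spanning a range of 3.0 kcal/mol between the lowest and the highest value of the barrier in electronic energy above the separated molecules at ωB97M-V/def2-TZVP//B3LYP-D3(BJ)/def2-SVP in the gas phase in the series. Now take the two paths that share the C7-C9 pairing: the barrier in electronic energy above the separated molecules at ωB97M-V/def2-TZVP//B3LYP-D3(BJ)/def2-SVP in the gas phase of path 4 and that of path 3 lie 0.7 kcal/mol apart, which counts as about the same. Path 3 and path 4 lie too close to name a winner.

What do the transition states look like? For what comes next, the bond orders are of Wiberg's kind, in the IAO basis and the charges are IAO charges, at B3LYP-D3(BJ)/def2-SVP. The transition state is early in all four paths. How far have the two new bonds come on each path? Take path 4: C7-C9 has covered 33% of the way to its product bond order at the transition state of path 4, and N4-C8 has covered 26% of the way to its product bond order. Path 1 comes next: C7-C8 has covered 33% of the way to its product bond order at the transition state of path 1, and N4-C9 has covered 31% of the way to its product bond order. In the calculation's terms, at the transition state of path 1, C7-C8 and N4-C9 are about equally far along. Now path 3: C7-C9 has covered 34% of the way to its product bond order at the transition state of path 3, and N4-C8 has covered 25% of the way to its product bond order. And path 2: C7-C8 has covered 33% of the way to its product bond order at the transition state of path 2, and N4-C9 has covered 31% of the way to its product bond order. Here too, C7-C8 and N4-C9 are about equally far along at the transition state of path 2.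

Where does the charge sit on the two ring carbons? Path 4 puts a charge of -0.15 e on C9 at the transition state of path 4 beside a charge of -0.03 e on C8. Path 1 puts a charge of -0.16 e on C9 at the transition state of path 1 beside a charge of -0.03 e on C8. Path 3 puts a charge of -0.15 e on C9 at the transition state of path 3 beside a charge of -0.04 e on C8. Path 2 puts a charge of -0.15 e on C9 at the transition state of path 2 beside a charge of -0.03 e on C8.

Turning to the four products, in rising order of the reaction energy in electronic energy between the separate, relaxed molecules of the two sides at ωB97M-V/def2-TZVP//B3LYP-D3(BJ)/def2-SVP in the gas phase: path 3, -45.9 kcal/mol; path 4, -43.7 kcal/mol; path 1, -42.6 kcal/mol, and path 2, -42.1 kcal/mol, about the same. Does the reaction energy go along with the barrier here?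

Among the four paths, in every pair that differs in both, the lower barrier in electronic energy above the separated molecules at ωB97M-V/def2-TZVP//B3LYP-D3(BJ)/def2-SVP in the gas phase goes with the lower reaction energy between the separate, relaxed molecules of the two sides; in one further pair the barrier differs though the reaction energy does not.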